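In `CS[C:9]1=[C:11](C)[C@:6]2(F)[C:1](=O)[O:10][C@H:5]1[CH:4]=[CH:7]2>>O=[C:1]=[O:10].CS[c:9]1[cH:5][cH:4][cH:7][c:6](F)[c:11]1C`, two bonds have to break, C6-C1 and C5-O10, and C1 and O10 leave with the carbonyl oxygen on C1 as carbon dioxide, in which O10-C1 rises to a double bond; no bond forms between atoms that start apart. The reactant holds a six-membered ring of carbon atoms with two double bonds. Its atoms run C5, C9, C11, C6, C7, C4, and the double bonds are C11-C9 and C7-C4. C5 and C6 stand opposite each other in this ring and are joined a second time through the lactone link of O10 and C1. C5, the carbon on the oxygen side, bears a hydrogen and is bonded to C9, which carries a methylthio group. C6, the carbon on the carbonyl side, bears a fluorine atom and is bonded to C11, which carries a methyl group. C4 and C7 each bear a hydrogen. The new ring in the product is a benzene ring on the same six carbons, where C5 has its hydrogen alone outside the ring and C6 its fluorine alone.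

For this reaction's class there is a card (the numbers of one class's reactions, counted together), made from 47 reactions that we computed ourselves; as drawn, each is a retro-Diels-Alder loss of carbon dioxide from the bicyclic adduct of a 2-pyrone and an alkyne; without exception they start from the adduct of 2-pyrone, or a 2-pyrone with one group at position 3, 4, 5 or 6, and a disubstituted alkyne; their size: 11 to 15 non-hydrogen atoms in all. Measured from the minimum at the reactant end of the path, every barrier here is an electronic energy at ωB97M-V/def2-TZVP//B3LYP-D3(BJ)/def2-SVP in the gas phase. 19.2 kcal/mol is the card's median barrier, and 16.9 kcal/mol to 21.3 kcal/mol holds eight of ten of its barriers. On its own members, one left out at a time, the card's estimate errs by 1.9 kcal/mol on the mean and stays within two kcal/mol for 68% of them. The card's estimate for this reaction, made without it, comes to 19.3 kcal/mol. 18.5 kcal/mol is the barrier from this reaction's own calculation. That lies inside the span of the card's middle eight tenths. The estimate came out 0.8 kcal/mol too high, a miss smaller than the card's mean error of 1.9 kcal/mol. At the saddle point, C6-C1 spans 1.67 Å to 1.81 Å over the card's middle eight tenths, is estimated at 1.73 Å and calculated at 1.76 Å; C5-O10 spans 1.88 Å to 1.96 Å over the card's middle eight tenths, is estimated at 1.93 Å and calculated at 1.91 Å.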